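`Fc1c(F)c(F)c([N:6]=[N+:2]=[N-:3])c(F)c1F.O=[N+]([O-])[CH:8]=[CH2:4]`

A: If the structures stay the same, how far does the barrier of this step differ from one level of theory to the next?

B: Start with the bonds that have to be made, N6-C8 and N3-C4, in the step as drawn: `Fc1c(F)c(F)c([N:6]=[N+:2]=[N-:3])c(F)c1F.O=[N+]([O-])[CH:8]=[CH2:4]>>O=[N+]([O-])[C@H:8]1[N:6](c2c(F)c(F)c(F)c(F)c2F)[N:2]=[N:3][CH2:4]1`. As drawn, from left to right, this step is a 1,3-dipolar cycloaddition of an azide to an alkene. N6 is the azide nitrogen that carries the pentafluorophenyl ring, and N3 is the terminal nitrogen at the other end of the azide, with N2 between them. On the alkene, C8 carries the nitro group and C4 is the methylene end. No bond breaks outright as drawn: C8-C4 drops to a single bond, and N6-N2 drops to a single bond. At the saddle point the reacting atoms form a ring of five atoms.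

That saddle point and the minima on both sides were optimised at B3LYP-D3(BJ)/def2-SVP, in gas phase. Every other level is a single point on those geometries: the atoms stay where the optimisation left them, and only the energy is worked out anew. What does going to each other level do to the barrier? How high is the barrier at each one? And what becomes of the reaction energy? One convention comes before any energy: what follows is electronic energy at B3LYP-D3(BJ)/def2-SVP in the gas phase, with each barrier counted from the separated molecules, wherever nothing else is named.

Take the shifts one level at a time, beginning with the level that carries the name of the same hybrid functional on another basis set. Going from B3LYP-D3(BJ)/def2-SVP to B3LYP/6-31G(d)//B3LYP-D3(BJ)/def2-SVP, in electronic energy in the gas phase, raises the barrier, counted from the separated molecules, by 7.2 kcal/mol (this shift includes the effect of dropping the dispersion correction). Keep that basis set and take another functional: going from B3LYP-D3(BJ)/def2-SVP to M06-2X/6-31G(d)//B3LYP-D3(BJ)/def2-SVP, in electronic energy in the gas phase, raises the barrier, counted from the separated molecules, by 2.8 kcal/mol. Then comes the remaining level, back on the basis set of the geometry's own level: going from B3LYP-D3(BJ)/def2-SVP to ωB97X-D/def2-SVP//B3LYP-D3(BJ)/def2-SVP, in electronic energy in the gas phase, raises the barrier, counted from the separated molecules, by 4.4 kcal/mol.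

With the shifts told, the barriers themselves come in the same order, and the geometry's own level stands at the head. Level after level on the same structures (the saddle point and the minima on both sides, from B3LYP-D3(BJ)/def2-SVP), the barrier in electronic energy above the separated molecules in the gas phase reads 8.5 kcal/mol at B3LYP-D3(BJ)/def2-SVP, 15.7 kcal/mol at B3LYP/6-31G(d), 11.3 kcal/mol at M06-2X/6-31G(d) and 12.9 kcal/mol at ωB97X-D/def2-SVP.

Now the other end of the path, the separated product set against the separated reactants. For the geometry's own level the calculation arrives at a reaction energy of -28.5 kcal/mol between the separate, relaxed molecules of the two sides, in electronic energy at B3LYP-D3(BJ)/def2-SVP in the gas phase. In the same order as before, the next entry is a reaction energy of -22.9 kcal/mol between the separate, relaxed molecules of the two sides, in electronic energy at B3LYP/6-31G(d)//B3LYP-D3(BJ)/def2-SVP in the gas phase. Beside it stands a reaction energy of -35.3 kcal/mol between the separate, relaxed molecules of the two sides, in electronic energy at M06-2X/6-31G(d)//B3LYP-D3(BJ)/def2-SVP in the gas phase. The remaining level gives a reaction energy of -35.5 kcal/mol between the separate, relaxed molecules of the two sides, in electronic energy at ωB97X-D/def2-SVP//B3LYP-D3(BJ)/def2-SVP in the gas phase.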